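Question: how high is the barrier of the step `C/[CH:1]=[CH:9]/[CH:6]=[CH:4]\[C:7](C1OCCO1)=[C:5]=O>>C[C@@H:1]1[CH:9]=[CH:6][CH:4]=[C:7](C2OCCO2)[C:5]1=O`, and what allowance belongs to a next step of its class?

C1, at one end of the carbon chain, bears a methyl group and one hydrogen and is doubly bonded to C9. C5, at the other end, is the central carbon of the ketene unit: it is doubly bonded to C7 and to oxygen and bears no hydrogen. C7, next to C5, carries a five-membered ring of three carbons and two oxygens, attached through the carbon between the two oxygens. The chain runs C1, C9, C6, C4, C7, C5, and the double bond between C6 and C4 is drawn cis, with C9 and C7 on the same side.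

As drawn, from left to right, this step is a six-electron ring closure of a dienylketene to a cyclohexa-2,4-dienone.

C5-C1 forms and closes a six-membered ring. C5-C7 drops to a single bond, C9-C1 drops to a single bond and C4-C6 drops to a single bond. C7-C4 rises to a double bond and C6-C9 rises to a double bond. In the product, C5 is a ring ketone carbon, and C1 is a stereocentre bonded to C5, C9, the methyl group and one hydrogen.

Counted from the reactant at its lowest located minimum: electronic energies, gas phase, geometries from B3LYP-D3(BJ)/def2-SVP throughout. The barrier of this step: 10.1 kcal/mol at B3LYP-D3(BJ)/def2-SVP; 11.4 kcal/mol at B3LYP-D3(BJ)/def2-TZVP; the move, +1.3 kcal/mol. In its class 127 steps are computed alike, median move +1.3 kcal/mol; between +0.9 kcal/mol and +1.9 kcal/mol fall eight of ten moves: this step lies inside that span. For a next step computed alike, put the B3LYP-D3(BJ)/def2-TZVP barrier at the B3LYP-D3(BJ)/def2-SVP barrier plus the class's median, allowance 0.6 kcal/mol: in eight of ten cases or more a counted step stayed within the allowance. This step's own barriers, 10.1 kcal/mol at B3LYP-D3(BJ)/def2-SVP and 11.4 kcal/mol at B3LYP-D3(BJ)/def2-TZVP, differ by 1.3 kcal/mol; counting the median in, the sum is 11.4 kcal/mol, the distance 0.0 kcal/mol: within the allowance. This step is one of the 127 steps counted.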